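Two bonds have to be made in `COC(=O)[c:3]1c(=O)o[cH:4][cH:5][cH:9]1.CS[C:7](C)=[CH2:8]>>COC(=O)[C@:3]12C(=O)O[C@H:4]([CH:5]=[CH:9]1)[CH2:8][C@:7]2(C)SC`: C3-C7 and C4-C8. As drawn, no bond has to be broken outright. As drawn, from left to right, this step is a Diels-Alder reaction of a 2-pyrone with an alkene.

Read the partners atom by atom with me. The ring of `COC(=O)[c:3]1[cH:9][cH:5][cH:4]oc1=O` has six atoms, among them one oxygen and the carbon of the ring carbonyl group. C3 carries the ester group and is bonded to that carbonyl carbon and to C9. C4 carries a hydrogen and is bonded to the ring oxygen and to C5. In `[CH2:8]=[C:7](C)SC` you have the alkene C7-C8: C8 is a methylene end, and C7 carries a methyl group and a methylthio group.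

Now join C3 to C7 and C4 to C8, and you arrive at `COC(=O)[C@:3]12[CH:9]=[CH:5][C@H:4]([CH2:8][C@:7]1(C)SC)OC2=O`. There C3 and C4 are linked by three bridges: C9 and C5, the carbonyl carbon and the ring oxygen, and C7 and C8. The drawn bonds shift with this. C3-C9 and C5-C4 each drop to a single bond, C9-C5 rises to a double bond, and C7-C8 drops to a single bond. Notice also that C3-C7 joins two carbons that carry no hydrogen, while C4-C8 joins two carbons that do. Two things stay open for you: the place of the transition state on the path, and the order in which C3-C7 and C4-C8 change.

Now to the numbers. Barriers are counted from the complex of the two partners; unless something else is named they are given in electronic energy, in the gas phase, at B3LYP-D3(BJ)/def2-SVP. The bond orders are of Wiberg's kind, in the IAO basis.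

Look at the atom pairs C3 with C7 and C4 with C8: at 2% of the stretch of the path in which the bonds change the electronic energy at B3LYP-D3(BJ)/def2-SVP in the gas phase is 7.7 kcal/mol above the complex of the two partners, with C3-C7 at 3.11 Å (bond order 0.02), C4-C8 at 2.45 Å (0.10).

Where does the transition state lie? The transition state comes at 28% of the stretch of the path in which the bonds change. What does it cost to reach it? The calculation gives a 17.7 kcal/mol barrier in electronic energy above the complex of the two partners at B3LYP-D3(BJ)/def2-SVP in the gas phase, beside a 21.5 kcal/mol barrier in electronic energy above the complex of the two partners at ωB97M-V/def2-TZVP//B3LYP-D3(BJ)/def2-SVP in the gas phase.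

How far have the new bonds come there? The two forming bonds have made 34% of their change in bond order at the transition state, on average: by that measure (under 40% early, over 60% late) it is early; where it lies on the way, in per cent of the stretch, is another measure. Which of the two has come further? C4-C8 is further along than C3-C7 at the transition state. And along the path, do they change together or one after the other? Along the path C3-C7 lags behind C4-C8. Along the path the bonds change in one stage. C4-C8 reaches half of its change at 26% of the stretch of the path in which the bonds change; C3-C7 reaches half of its change at 71% of that stretch.

Now look at C3 and C7, the atoms that carry the ester group and the methylthio group: at 77% of the stretch of the path in which the bonds change the electronic energy at B3LYP-D3(BJ)/def2-SVP in the gas phase is 8.5 kcal/mol above the complex of the two partners, with C3-C7 at 2.20 Å (bond order 0.53), C4-C8 at 1.56 Å (0.93). At 77% of that stretch the path is not yet at its end: the energy there lies 19.8 kcal/mol above the minimum at the product end of the path. The calculation gives a -11.3 kcal/mol reaction energy in electronic energy between the minima at the two ends of the path at B3LYP-D3(BJ)/def2-SVP in the gas phase. On the same geometries the more reliable ωB97M-V/def2-TZVP gives this step a reaction energy of -19.3 kcal/mol.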